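A: On seeing `C=CCSC(=C)CO` next to `C=CCCC(=S)CO`, the forecaster thought at once of an allyl group that would migrate from sulfur to carbon through a cyclic array.

B: Let us put the atoms down before its reasoning. What do the drawings themselves say?

A: With labels the change is `OC[C:7]([S:6][CH2:4][CH:3]=[CH2:9])=[CH2:5]>>OC[C:7](=[S:6])[CH2:5][CH2:9][CH:3]=[CH2:4]`. S6 carries the allyl chain through C4. C7 bears the hydroxymethyl group and the methylene end C5. In the product C9 is joined to C5, and sulfur is attached to C7 alone.

B: So S6-C4 breaks and C5-C9 forms. And the four bonds in between?

A: As drawn, C7-S6 rises to a double bond, and so does C4-C3. C5-C7 drops to a single bond, and so does C3-C9. The reacting atoms C5, C7, S6, C4, C3 and C9 form a ring of six atoms at the transition state, and the shape asked about is the boat.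

B: How did the forecaster get from there to a barrier?

A: It reasoned that the hydroxymethyl group on C7 would ease the climb slightly. It thought the bare allyl part would add no bias. The boat, the forecaster argued, should cost extra over a chair, and its guessed barrier was set up accordingly.

B: And the geometry?

A: The forecaster reasoned that the sulfur-carbon bond starts out long and should be stretched further at the saddle point. It expected the carbon-carbon contact to be the closer of the two. It pictured the boat as an open arrangement and guessed toward the long end of its ranges for both distances.

B: What about the place of the saddle point along the way?

A: The forecaster assumed that the thiocarbonyl side would gain only slightly over the vinyl sulfide side. It concluded that the transition state should sit midway, and its guess was central.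

B: Then to the calculation, geometry first. Where does the sulfur-carbon bond begin, and where is it at the top?

A: The optimised path has S6-C4 measuring 1.85 Å at the reactant end of the path, and then S6-C4 measuring 2.44 Å at the transition state. On that distance, the forecast of 2.45 Å for S6-C4 was 0.01 Å too long, which counts as a hit.

B: And the other contact?

A: The saddle point shows C5-C9 measuring 2.20 Å, on the way to C5-C9 measuring 1.54 Å at the product end of the path. The blind forecast of 2.25 Å for C5-C9 at the transition state was 0.05 Å too long, which counts as a hit.

B: Lengths of different kinds of bond are awkward to set side by side. Are there bond orders?

A: Yes, with one convention: by bond order is meant the Wiberg bond order in the IAO basis, by charge the IAO charge, at B3LYP-D3(BJ)/def2-SVP. At the top the calculation finds C5-C9 with a bond order of 0.39 at the transition state and S6-C4 with a bond order of 0.40.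

B: The four bonds of the frame?

A: On the sulfur side stand C7-S6 with a bond order of 1.39 and C5-C7 with a bond order of 1.48. The allyl part has C4-C3 with a bond order of 1.49 and C3-C9 with a bond order of 1.45.

B: How far along is that, counted as progress?

A: C5-C9 has made 39% of its change in bond order, and S6-C4 has made 58% of its change in bond order. As a mean, the two forming and breaking bonds have made 48% of their change in bond order on average. Also, along the path the bonds change in one stage.

B: Which bears on the place of the saddle point.

A: As to that place, the blind forecast that the transition state would be central holds: this is a central transition state.

B: Does sulfur change its charge on the way up?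

A: The computed charges are 0.08 e on S6 at the reactant end of the path and -0.08 e on S6 at the transition state.

B: Now the energies. What is the convention?

A: For all of them, barriers are counted from the reactant at its lowest located minimum; unless something else is named they are given in electronic energy, in the gas phase, at ωB97M-V/def2-TZVP//B3LYP-D3(BJ)/def2-SVP. The two sides differ by a reaction energy of -8.3 kcal/mol in electronic energy between the separate, relaxed molecules of the two sides at ωB97M-V/def2-TZVP//B3LYP-D3(BJ)/def2-SVP in the gas phase.

B: Does a continuum around the molecule move the barrier?

A: For the polar medium, going from the gas phase to the SMD (solvation model based on density) continuum model of acetonitrile at B3LYP-D3(BJ)/def2-SVP, in electronic energy, lowers the barrier, counted from the reactant at its lowest located minimum, by 2.2 kcal/mol. For the other, going from the gas phase to the SMD (solvation model based on density) continuum model of toluene at B3LYP-D3(BJ)/def2-SVP, in electronic energy, lowers the barrier, counted from the reactant at its lowest located minimum, by 1.4 kcal/mol.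

B: And the height itself, across the functionals?

A: With the saddle point and the minima on both sides kept as optimised at B3LYP-D3(BJ)/def2-SVP, the barrier in electronic energy above the reactant at its lowest located minimum in the gas phase comes to 21.7 kcal/mol at B3LYP-D3(BJ)/def2-SVP, 20.7 kcal/mol at B3LYP-D3(BJ)/6-31G(d), 22.2 kcal/mol at B3LYP-D3(BJ)/def2-TZVP, 24.1 kcal/mol at PBE0-D3(BJ)/def2-TZVP and 28.9 kcal/mol at ωB97M-V/def2-TZVP.

B: The last of these is the one the forecast aimed at?

A: It is, and the blind forecast of 32.0 kcal/mol for the barrier in electronic energy above the reactant at its lowest located minimum at ωB97M-V/def2-TZVP//B3LYP-D3(BJ)/def2-SVP in the gas phase was 3.1 kcal/mol too high.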